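`C/[N:6]=[C:7](\C)[O:8][c:1]1ccc(C2CC2)cc1`

What has to happen to C1-N6 and C1-O8 when this reaction is read from left to right: `C/[N:6]=[C:7](\C)[O:8][c:1]1ccc(C2CC2)cc1>>C[N:6]([C:7](C)=[O:8])[c:1]1ccc(C2CC2)cc1`?

The step drawn here, read from left to right, is a Chapman rearrangement.

Let us take the atoms one at a time. C1-N6 is the new bond on the product side, and C1-O8 is gone from it: C1 passes from O8 to N6. On the left stands an aryl imidate. Its C7 carries a methyl group, a single bond to O8 and a double bond to N6, and N6 carries a second methyl group. O8 links C7 to C1, a carbon of a benzene ring, and the ring bears a cyclopropyl group at the carbon para to C1. On the right stands an amide whose nitrogen, N6, is bonded to three carbons: C1, C7 and the carbon of a methyl group. C7 carries a methyl group besides N6 and O8, and O8 is bonded to C7 alone. At C7, the C7-N6 bond drops to a single bond and the O8-C7 bond rises to a double bond.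

Each reaction energy is taken between the reactant and the product, each at its lowest located minimum; both levels are run on one set of geometries, from B3LYP-D3(BJ)/def2-SVP; the energies are electronic, in the gas phase. For this step the calculation gives a reaction energy of -19.1 kcal/mol at B3LYP-D3(BJ)/def2-SVP and of -17.9 kcal/mol at B3LYP-D3(BJ)/def2-TZVP: the reaction energy shifts by +1.2 kcal/mol. For this class (151 counted steps), the shift has its median at +1.0 kcal/mol; +0.2 kcal/mol to +1.6 kcal/mol holds eight of ten; this step, one of those counted, lies inside that span. Given a further step of the class, its reaction energy at B3LYP-D3(BJ)/def2-SVP plus 1.0 kcal/mol stands for the one at B3LYP-D3(BJ)/def2-TZVP; 0.8 kcal/mol is the margin, that span's farthest reach from its median; what the margin covers is the shift's spread among the counted steps, not the error of either level. This step by the rule: -19.1 kcal/mol plus 1.0 kcal/mol comes to -18.1 kcal/mol, against -17.9 kcal/mol at B3LYP-D3(BJ)/def2-TZVP, 0.2 kcal/mol away, inside the margin.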